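One bond has to be made and one broken in `C[C@@H:1]([CH:4]=[CH2:7])[CH2:8][C:6](F)=[CH2:2]>>C/[CH:1]=[CH:4]\[CH2:7][CH2:2][C:6](F)=[CH2:8]`: C7-C2 forms and C1-C8 breaks. As drawn, from left to right, this step is a Cope rearrangement. Reading along the reactant, C7 and C4 are the vinyl carbons on C1, and C1 also carries the methyl group. C8 is the methylene link from C1 to C6, and C6 bears the fluorine and is doubly bonded to the methylene end C2. The six carbons C7, C4, C1, C8, C6 and C2 lie in one open chain, and the new bond joins its two ends. Other bonds change as drawn: C7-C4 drops to a single bond and C6-C2 drops to a single bond, while C4-C1 rises to a double bond and C8-C6 rises to a double bond. The methyl group ends on a doubly bonded carbon, C1, and the fluorine stays on C6.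

The saddle point and the minima on both sides were optimised at B3LYP-D3(BJ)/def2-SVP in the gas phase. At that saddle point the reacting atoms form a ring of six atoms, in a boat. Every other level discussed here is a single point on those structures. What barrier does each level give for this one saddle point, and by how much does the figure differ from level to level? What does each give for the energy of the step as a whole?

As a convention for all that comes, unless something else is named, an energy here is an electronic energy at B3LYP-D3(BJ)/def2-SVP in the gas phase and a barrier is counted from the reactant at its lowest located minimum. The calculation at the geometry's own level yields a 39.4 kcal/mol barrier in electronic energy above the reactant at its lowest located minimum at B3LYP-D3(BJ)/def2-SVP in the gas phase. A single point on these structures yields a 43.5 kcal/mol barrier in electronic energy above the reactant at its lowest located minimum at M06-2X/6-311+G(d,p)//B3LYP-D3(BJ)/def2-SVP in the gas phase. The other single point comes out at a 46.2 kcal/mol barrier in electronic energy above the reactant at its lowest located minimum at ωB97X-D/def2-TZVP//B3LYP-D3(BJ)/def2-SVP in the gas phase.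

Now the product end of the path. The geometry's own level assigns the step a reaction energy of -2.1 kcal/mol in electronic energy between the reactant and the product, each at its lowest located minimum at B3LYP-D3(BJ)/def2-SVP in the gas phase. The single points, taken in the same order, assign it a reaction energy of -0.9 kcal/mol in electronic energy between the reactant and the product, each at its lowest located minimum at M06-2X/6-311+G(d,p)//B3LYP-D3(BJ)/def2-SVP in the gas phase, and then a reaction energy of -1.2 kcal/mol in electronic energy between the reactant and the product, each at its lowest located minimum at ωB97X-D/def2-TZVP//B3LYP-D3(BJ)/def2-SVP in the gas phase.

The barriers can now be set beside the one at the level of the geometry, in the same order. From B3LYP-D3(BJ)/def2-SVP to M06-2X/6-311+G(d,p)//B3LYP-D3(BJ)/def2-SVP the barrier, counted from the reactant at its lowest located minimum, rises by 4.1 kcal/mol; both barriers are in electronic energy in the gas phase. From B3LYP-D3(BJ)/def2-SVP to ωB97X-D/def2-TZVP//B3LYP-D3(BJ)/def2-SVP the barrier, counted from the reactant at its lowest located minimum, rises by 6.8 kcal/mol; both barriers are in electronic energy in the gas phase.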